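The bonds that have to change can be read from the reaction as drawn, `C[Si](C)(C)O[C@H:2]1[C:6](C)=[C:1](C)[C:4]1=O>>C[Si](C)(C)O/[CH:2]=[C:6](/C)[C:1](C)=[C:4]=O`. C4-C2 breaks. C4-C1 rises to a double bond, C6-C2 rises to a double bond, and C1-C6 drops to a single bond. Nothing new joins two atoms that were apart in the reactant, and no atom leaves the molecule.

The reactant holds a four-membered ring. Its members are C2, C6, C1 and C4, in that order around the ring. C4 is the carbonyl carbon, C2 bears a hydrogen and the trimethylsilyloxy group, and C6 and C1 each bear a methyl group. In the product these four carbons form an open chain that runs from C2 through C6 and C1 to C4. C4 is bonded there to C1 and to the oxygen alone, and C2 keeps its hydrogen and its trimethylsilyloxy group. The reactant is drawn with a defined configuration at C2, and the product with a defined geometry about C6-C2.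

As drawn, from left to right, this step is an electrocyclic ring opening of a cyclobutenone to a vinylketene.

The structures leave several things open: the number of stages on the path, the place of the transition state, the energies of the two ends, and the height of the barrier. How many stages does the path have?

The path has a single stage.

To follow that path, the energies and bond orders need a common footing. Unless something else is named, an energy here is an electronic energy at B3LYP-D3(BJ)/def2-SVP in the gas phase, and a barrier is counted from the minimum at the reactant end of the path. Bond orders are Wiberg bond orders in the IAO basis and charges are IAO charges. The bond to look at along the way is C4-C2, the one that joins the carbonyl carbon to the carbon with the oxygen substituent. At 4% of the stretch of the path in which the bonds change the electronic energy at B3LYP-D3(BJ)/def2-SVP in the gas phase is 18.0 kcal/mol above the minimum at the reactant end of the path, with C4-C2 at 1.67 Å (bond order 0.83).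

Where in the stretch does the change in C4-C2 reach its midpoint?

C4-C2 is half changed at 47% of the stretch of the path in which the bonds change.

And where does the transition state lie?

The transition state comes at 54% of that stretch, and judged by how far the bond changes have come, the transition state is central. The atoms to look at there are again C4 and C2. At 54% of the stretch of the path in which the bonds change the electronic energy at B3LYP-D3(BJ)/def2-SVP in the gas phase is 36.9 kcal/mol above the minimum at the reactant end of the path, with C4-C2 at 2.12 Å (bond order 0.40).

The point at 54% of that stretch is not the path's end: its energy stands 35.7 kcal/mol above the minimum at the product end of the path. The calculation gives a 1.2 kcal/mol reaction energy in electronic energy between the minima at the two ends of the path at B3LYP-D3(BJ)/def2-SVP in the gas phase.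

How high, then, is the barrier of this step?

The step has a 36.9 kcal/mol barrier in electronic energy above the minimum at the reactant end of the path at B3LYP-D3(BJ)/def2-SVP in the gas phase. Beside it stands a 40.4 kcal/mol barrier in electronic energy above the minimum at the reactant end of the path at ωB97M-V/def2-TZVP//B3LYP-D3(BJ)/def2-SVP in the gas phase.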